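Here is the problem as it is set. Take the step `N[CH:2]=[O:4].C=[CH:9]CCNC>>C=[C:9](CCNC)[CH:2](N)[OH:4]`, in which `N[CH:2]=[O:4]` and `C=[CH:9]CCNC` give the single product `C=[C:9](CCNC)[CH:2](N)[OH:4]`. How high is the barrier, and what are the distances C2-C9, O4-H9 and C9-H9 at the transition state? The convention for the reply is this: unless something else is named, an energy here is an electronic energy at B3LYP-D3/TZVP in the gas phase, and a barrier is counted from the separate reactants, each as the data set optimised it on its own. The saddle point and the energies, at B3LYP-D3/TZVP, come from the RGD1 data set, which assigned the saddle point to this reaction with a trained classifier and reports no path followed from it at a DFT level; ours, on the data set's geometries, are the bond orders and charges, at B3LYP-D3(BJ)/def2-SVP.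

Now the solution, and you begin with the drawings alone. What changes between the two sides? In the reactants H9 sits on C9, the inner carbon of the terminal double bond, and C2 is double-bonded to O4 and carries the amino group. In the product C9 is bonded to C2, the former H9 sits on O4, and the terminal double bond is drawn as it was. So C2-C9 forms, O4-H9 forms, and C9-H9 breaks, while C2-O4 drops to a single bond. Which atoms take part? Just C2, C9, H9 and O4, so the reacting atoms form a ring of four.

How high should you put the barrier before seeing any number? The forecaster reasoned that a four-membered arrangement would give poor orbital overlap. It reasoned that the hydrogen would have to bridge two atoms that are themselves drawing together. The forecaster judged the bond from a trigonal carbon to hydrogen to be among the strongest of its kind, and it expected that to push the barrier up too. In the forecaster's view the amino group on C2 would make the carbonyl carbon a weaker electrophile. The forecaster thought the chain with the secondary amine could not conjugate with C9, and it expected no relief from that side. From all this it expected a barrier typical of four-centre additions of an unactivated carbon-hydrogen bond to a carbonyl group.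

For this case the calculation gives a barrier in electronic energy at B3LYP-D3/TZVP in the gas phase (above the separate reactants, each as the data set optimised it on its own) that comes to 73.3 kcal/mol. On the height of the climb: the blind forecast of 58.0 kcal/mol for the barrier in electronic energy at B3LYP-D3/TZVP in the gas phase (above the separate reactants, each as the data set optimised it on its own) was 15.3 kcal/mol too low. What about the two sides themselves? The calculation gives a reaction energy in electronic energy at B3LYP-D3/TZVP in the gas phase (between the molecules of the two sides, each as the data set optimised it on its own) that comes to 4.5 kcal/mol. For the way back it gives a reverse barrier of 68.8 kcal/mol in electronic energy at B3LYP-D3/TZVP in the gas phase (above the product as the data set optimised it on its own).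

Next, where is the hydrogen at the saddle point? The forecaster expected it to be roughly in the middle of its transfer. It expected the bond to carbon to be more stretched than the new bond to oxygen is long, since it thought oxygen the smaller and more electronegative partner. The saddle point shows 2.22 Å for C2-C9 and 1.17 Å for O4-H9 and 1.56 Å for C9-H9 at the transition state. On the bond to oxygen: the forecast of 1.28 Å for O4-H9 was 0.11 Å too long, which counts as a hit. On the bond to carbon: the forecast of 1.42 Å for C9-H9 was 0.14 Å too short, which counts as a hit.

How far has each bond come? You need a definition here: by bond order is meant the Wiberg bond order in the IAO basis, by charge the IAO charge, at B3LYP-D3(BJ)/def2-SVP on the data set's geometries. On the carbon-carbon bond and the bond to oxygen: C2-C9 has made 28% of its change in bond order at the transition state, and O4-H9 has made 50% of its change in bond order. For the breaking bond, C9-H9 has made 69% of its change in bond order. Set the new carbon-carbon bond against the other two: at the transition state, O4-H9 is further along than C2-C9, and at the transition state, C2-C9 is less advanced than C9-H9. And the carbonyl bond? The calculation gives a bond order of 1.15 for C2-O4 at the transition state. As a measure over the whole ring it gives a synchronicity of 0.78 at the transition state.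

Answer: a barrier of 73.3 kcal/mol in electronic energy at B3LYP-D3/TZVP in the gas phase (above the separate reactants, each as the data set optimised it on its own); C2-C9 at 2.22 Å and O4-H9 at 1.17 Å and C9-H9 at 1.56 Å at the transition state.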